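`CC/[C:5](=[CH:2]/C)[O:1][B:6](C)C.[CH2:3]=[O:4]>>CC[C:5]([C@@H:2](C)[CH2:3][O:4][B:6](C)C)=[O:1]`

`C/[CH:2]=[CH:5]\[O:1][B:6](C)C.[CH2:3]=[O:4]>>C[C@@H:2]([CH:5]=[O:1])[CH2:3][O:4][B:6](C)C`

The two reactions shown share their class: either one, taken from left to right as drawn, is an aldol addition of a boron enolate to an aldehyde over a ring of six in which boron passes from the enolate's oxygen to the aldehyde's.

Both reactions share one left-hand partner, formaldehyde, with C3 as its carbon and O4 as its oxygen. The other left-hand molecule in each is a boron enolate: a double bond joins C2 to C5, C2 bears a methyl group, C5 carries O1, and O1 is bonded to B6, which bears two methyl groups. The right-hand side of each reaction is a single open-chain molecule with a carbonyl group at C5. Two bonds form, C2-C3 and B6-O4, and one breaks, O1-B6. C5-O1 rises to a double bond. C2-C5 drops to a single bond, and O4-C3 drops to a single bond as well. The group that is changed stands on C5, an atom whose bonds change, on both sides of the reaction: the ethyl member has an ethyl group there and the hydrogen member a hydrogen atom. On the left-hand side C5 is the enolate carbon that links this group to C2 and O1. On the right-hand side C5 is the carbonyl carbon, which makes the ethyl member's product a ketone and the hydrogen member's product an aldehyde.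

A reaction energy is, for both members, the difference between the separate, relaxed molecules of the two sides, left-hand side subtracted from right-hand side; the four numbers rest on the structures optimised in the gas phase; what is compared throughout is the electronic reaction energy at B3LYP-D3(BJ)/def2-SVP; lower means more negative or less positive, and a lower member is named only where the two differ by more than 1.0 kcal/mol. The ethyl member's reaction energy in the gas phase amounts to -35.3 kcal/mol, the hydrogen member's to -31.3 kcal/mol; the difference comes to 4.0 kcal/mol, and the lower value belongs to the ethyl member. In a conductor-like polarizable continuum model of acetonitrile the ethyl member shows a reaction energy of -34.7 kcal/mol, the hydrogen member one of -30.6 kcal/mol: a difference of 4.1 kcal/mol, and the ethyl member lies lower. The difference, the hydrogen member's reaction energy less the ethyl member's, is itself a reaction energy: that of a formal exchange, the hydrogen member's reaction run forwards and the ethyl member's run backwards. On going from the gas phase to the conductor-like model of acetonitrile the reaction energy of the ethyl member shifts by +0.6 kcal/mol, the one of the hydrogen member by +0.7 kcal/mol; that takes the difference from +4.0 kcal/mol to +4.1 kcal/mol: a change of 0.1 kcal/mol. From 38 reactions of this class 43 pairs were formed and counted: a pair's difference changes by a median of 0.5 kcal/mol, against 0.8 kcal/mol for a reaction energy alone, both as sizes; in eight pairs out of ten the change is 1.0 kcal/mol or less; 29 pairs can be ranked in the gas phase, and in the conductor-like model of acetonitrile the ranking is unchanged in 27, reversed in none and lost, as too close, in 2; this pair is one of the pairs counted for the class. Given a further pair from this class, estimate the difference in the conductor-like model of acetonitrile by the one in the gas phase; eight times out of ten the two lie within 1.0 kcal/mol; in 27 of the 29 ranked pairs the lower member stays the same; for a single reaction energy the median shift is 0.8 kcal/mol: above a difference's 0.5 kcal/mol, yet under twice that; agreement between the two settings is counted; the accuracy of the continuum model is a separate matter. Held against that rule, this pair's difference changes by 0.1 kcal/mol, within the rule's 1.0 kcal/mol; the ethyl member stays the lower member, in the gas phase and in the conductor-like model of acetonitrile.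

How often such an estimate holds was counted on some computed cases of the class; for further cases it may hold less often.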